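Notes to self on this step, worked forward from the structures. The forecaster could see the structures, the bonds that change, the level, the medium and what was asked. It could see no number of the calculation, neither an energy nor a length nor a charge.

The reaction as drawn: `C[C:1](C)([S@@+:2](c1ccoc1)[CH2-:3])[CH3:9]>>c1cc([S:2][CH3:3])co1.C[C:1](C)=[CH2:9]`.

As drawn, from left to right, this step is an alpha',beta elimination of a free sulfonium ylide over five centres, the ylide carbon taking the beta hydrogen, giving an alkene and a sulfide.

Reading the left side atom by atom: S2 carries the formal positive charge and has three neighbours, namely the furan ring, the quaternary carbon C1 and C3. C3 carries the formal negative charge and holds two hydrogens. C1 holds three methyl groups, and one of them is C9, which bears H9. On the right, S2 has kept the ring and C3, and C3 now holds the former H9 as part of a new methyl group. The second molecule on the right is built from C1, C9 and the two other methyl groups. One bond forms, H9-C3, and two break, H9-C9 and C1-S2, while C9-C1 rises to a double bond. Both formal charges are gone on the right. The ring atoms take no part in the changes as drawn, and the two other methyl groups on C1 are bystanders as well.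

From the structures alone, the forecaster reasoned that C3 should act as a strong internal base and pull H9 off C9. It reasoned that the positive sulfur should be an excellent leaving group at a tertiary carbon. The forecaster expected both features to make the step easy, and it guessed a value for the barrier. The forecaster expected C1-S2 to be stretched past its normal length at the transition state, but it expected that bond to be short of broken. It expected H9-C9 to be lengthened as well, and it guessed a value for that bond too. The forecaster assumed a strongly exothermic step with a strong base, and it pictured the transition state as central.

Time to open the calculation. For the energies, here the level is ωB97M-V/def2-TZVP//B3LYP-D3(BJ)/def2-SVP in the gas phase, energies are told in electronic energy and a barrier is measured from the reactant at its lowest located minimum, save where something else is named.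

How much does the surrounding medium move the barrier? At B3LYP-D3(BJ)/def2-SVP, in electronic energy, the SMD (solvation model based on density) continuum model of acetonitrile in place of the gas phase raises the barrier, counted from the reactant at its lowest located minimum, by 1.5 kcal/mol. At B3LYP-D3(BJ)/def2-SVP, in electronic energy, the SMD (solvation model based on density) continuum model of toluene in place of the gas phase moves the barrier, counted from the reactant at its lowest located minimum, by 0.4 kcal/mol: the two values count as about the same.

How high is the barrier itself? One set of structures, the saddle point and the minima on both sides as optimised at B3LYP-D3(BJ)/def2-SVP, gives a barrier in electronic energy above the reactant at its lowest located minimum in the gas phase of 8.9 kcal/mol at B3LYP-D3(BJ)/def2-SVP, 9.8 kcal/mol at B3LYP/6-31G(d), 10.1 kcal/mol at B3LYP-D3(BJ)/6-31G(d), 17.6 kcal/mol at M06-2X/def2-TZVP and 18.8 kcal/mol at ωB97M-V/def2-TZVP. The blind forecast of 17.0 kcal/mol for the barrier in electronic energy above the reactant at its lowest located minimum at ωB97M-V/def2-TZVP//B3LYP-D3(BJ)/def2-SVP in the gas phase lies 1.8 kcal/mol under the calculated value and counts as a hit.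

For the step from end to end, the calculation has a reaction energy of -30.2 kcal/mol at ωB97M-V/def2-TZVP//B3LYP-D3(BJ)/def2-SVP in the gas phase, in electronic energy, between the separate, relaxed molecules of the two sides.

Back to the geometry, bond by bond, with the carbon-sulfur bond up next. The optimised structures have C1-S2 measuring 1.93 Å at the reactant end of the path and C1-S2 measuring 2.39 Å at the transition state. The forecast of 2.40 Å for C1-S2 is 0.01 Å longer than the calculated value and counts as a hit.

Now the hydrogen in transit, starting on the carbon that loses it. Along the path the calculation has H9-C9 measuring 1.10 Å at the reactant end of the path and H9-C9 measuring 1.19 Å at the transition state. The forecast of 1.38 Å for H9-C9 is 0.19 Å longer than the calculated value.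

On the receiving side, the saddle point has H9-C3 measuring 1.79 Å, and the path ends with H9-C3 measuring 1.10 Å at the product end of the path. The atoms H9, C9, C1 and S2 also define a torsion, and the saddle point has an angle H9-C9-C1-S2 of -12° at the transition state.

Next the bonding at the saddle point, where charges are IAO charges and bond orders are Wiberg bond orders in the IAO basis, at B3LYP-D3(BJ)/def2-SVP. The three bonds that form or break come with a bond order of 0.23 for H9-C3 at the transition state, a bond order of 0.73 for H9-C9 and a bond order of 0.38 for C1-S2. The carbon-carbon bond of the coming alkene stands with a bond order of 1.19 for C9-C1.

Charges next, atom by atom. The calculation assigns 0.72 e on S2 at the reactant end of the path and 0.48 e on S2 at the transition state. The ylide carbon comes with -0.82 e on C3 at the reactant end of the path and -0.66 e on C3 at the transition state. For the quaternary carbon the pair is -0.04 e on C1 at the reactant end of the path and 0.01 e on C1 at the transition state.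

Last question: how far has each bond come? H9-C3 stands at 23% of its change in bond order. H9-C9 stands at 24% of its change in bond order. C1-S2 stands at 49% of its change in bond order. At the transition state, H9-C9 and H9-C3 are about equally far along, and at the transition state, C1-S2 is further along than H9-C3. On average the three forming and breaking bonds stand at 32% of their change in bond order at the transition state. The blind forecast that the transition state would be central does not hold: the transition state is early.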